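A: Two steps, each as drawn: `C=[CH:9][C@H:7](C)[C:3](=O)[NH:11]N>>C[CH:7]=[C:3]=O.C=[CH:9][NH:11]N` is the first reaction, and `C[C:1](C)([CH:4]=O)[NH2:12]>>C[C:1](C)=[NH:12].O=[CH2:4]` is the second reaction.

B: In electronic energy and in free energy, what is the order of the barriers of the hydrazide that splits into a ketene and a vinylhydrazine and of the amino aldehyde that splits into an imine and formaldehyde?

A: Start with the hydrazide on the left of the first drawing. Its carbonyl carbon is C3, which bears the oxygen and two neighbours: the nitrogen N11 on one side and the carbon C7 on the other. N11 carries one hydrogen and a terminal amino nitrogen, and that link between two nitrogens is what makes the group a hydrazide. C7 is a stereocentre with four different groups on it: a hydrogen, a methyl group, C3 and a vinyl group, whose inner carbon is C9 and whose outer end is a methylene. No ring appears anywhere in the molecule.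

B: Show me what happens to the vinyl group on C7.

A: It moves across to nitrogen. C7-C9 breaks and N11-C9 forms, and the vinyl group now stands on N11. N11-C3 breaks in the same step, and the hydrazine part leaves the carbonyl carbon. C7-C3 rises to a double bond. That makes one bond that forms, two that break and one that changes its order. At the transition state the reacting atoms form a ring of four atoms: C3, C7, C9 and N11.

B: Stay with C3 and its oxygen through to the products.

A: C3 keeps its oxygen and now stands between two double bonds, one to C7 and one to that oxygen. C7 keeps its hydrogen and its methyl group, and the product is methylketene. C7 has three neighbours there, and the stereo mark of the hydrazide is gone. The other product is vinylhydrazine: C9 and its methylene end are bonded to N11, and N11 still holds its hydrogen and the amino nitrogen. Every hydrogen of the hydrazide ends on the atom that held it. What was not there at the start is a ketene unit and a nitrogen on a vinyl carbon.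

B: Now the amino aldehyde: tell me what sits on C1.

A: C1 carries no hydrogen. It bears two methyl groups, the amino nitrogen N12 and the formyl carbon C4. The drawing has no stereo mark at C1. N12 holds two hydrogens, and H12 is the one of them that moves. C4 holds the aldehyde oxygen and its own hydrogen. Again no ring appears in the molecule.

B: Name the atom that H12 ends on.

A: N12-H12 breaks and C4-H12 forms: the amino hydrogen crosses to the formyl carbon. C1-C4 breaks in the same step, and C1-N12 rises to a double bond. Here too one bond forms, two break and one changes its order. At the transition state the reacting atoms form a ring of four atoms: C1, C4, H12 and N12. One product is the imine of acetone, with C1 doubly bonded to N12, the two methyl groups still on C1 and one hydrogen left on N12. The other is formaldehyde: C4 with its oxygen, its own hydrogen and the former H12. What was not there at the start is a carbon-nitrogen double bond and a carbon with two hydrogens and an oxygen.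

B: Lay the two carbonyl groups side by side, then the groups that move.

A: Each drawing has a carbonyl group on the left and a carbonyl group on the right, and the oxygen stays on its carbon. Each splits one molecule into two. Each passes through a ring of four atoms, and each carries one atom across that ring. The atom carried is a vinyl carbon in the hydrazide and a hydrogen in the amino aldehyde. The carbonyl carbon of the hydrazide parts from its nitrogen and keeps its carbon neighbour; the carbonyl carbon of the amino aldehyde parts from its carbon neighbour and takes on a hydrogen. The hydrazide has two nitrogens, a stereocentre and a carbon-carbon double bond; the amino aldehyde has one nitrogen and neither of the other two. The nitrogen that takes part ends with single bonds in vinylhydrazine and with a double bond in the imine.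

B: Count the hydrogens that change partner on each drawing.

A: In the second reaction a hydrogen is among the atoms whose bonds form or break, in the first reaction none is; both start from one molecule and end as more than one; the two are paired because their electronic barriers lie within 5.0 kcal/mol, their heavy atoms within three, they share no molecule and are not of one class.

B: Keep the vinyl group and the amino hydrogen in view.

A: All barriers here stand at ωB97M-V/def2-TZVP on geometries from B3LYP-D3(BJ)/def2-SVP in the gas phase; each barrier is counted from the minimum at the reactant end of the path. Temperature 298.15 K; zero-point and thermal terms from a frequency calculation at B3LYP-D3(BJ)/def2-SVP. From electronic energy to free energy, the first reaction's barrier in kcal/mol reads 87.8 (electronic energy), 85.2 (zero-point energy added), 84.8 (enthalpy), 86.2 (free energy, harmonic, 1 atm), 85.9 (free energy, low modes after Grimme, 1 M). For the second reaction, in kcal/mol: 92.2 in electronic energy, 88.3 with zero-point energy, 88.1 as an enthalpy, 88.5 as a free energy (harmonic, 1 atm), 88.4 as a free energy (low modes after Grimme, 1 M).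

B: The hydrazide and the amino aldehyde each stand alone on the left of the arrow, carbonyl group in place.

A: From 1 atm to 1 M neither free-energy barrier moves: in each reaction one species becomes one saddle point. What is left of the last step once the standard state is set aside, about -0.4 in the first reaction and about -0.1 kcal/mol in the second, is the low modes' treatment after Grimme. The second reaction's barrier is the higher in both: by 4.4 kcal/mol in electronic energy and by 2.5 kcal/mol in free energy (low modes after Grimme, 1 M), a gap narrower by 1.9 kcal/mol. Zero-point energy gives +1.3, the step to enthalpy -0.2, the step to free energy +1.0 and the last step -0.2 kcal/mol to the first reaction's barrier less the second's: in sum +1.9 kcal/mol, from -4.4 kcal/mol in electronic energy to -2.5 kcal/mol in free energy (low modes after Grimme, 1 M); a plus raises the first reaction's barrier against the second's. Of the four steps zero-point energy moves the gap most; among pairs of this kind (a hydrogen at the changing bonds in one reaction alone; both from one molecule to more than one) drawn as this one is, computed alike, in which one step leads at all, it is that step in 81 of every 100. Adding zero-point energy moves the second reaction's barrier by -3.9 and the first reaction's by -2.6 kcal/mol: the second reaction's step is the lower by 1.3 kcal/mol.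

B: N12-H12, the bond that breaks, sits in the amino group on C1 of the second reaction.

A: The first reaction has ten modes above 2,500 cm-1 in the reactant and ten at the saddle point; the second has nine and eight; in both the first count equals the number of bonds to hydrogen atoms; the second reaction has one such mode fewer at its saddle point and one bond to hydrogen that breaks, N12-H12; the first reaction has none fewer and none that breaks.

B: Sort both drawings: bonds to hydrogen on one side, everything else on the other.

A: The first reaction's zero-point step has -0.3 from the modes above 2,500 cm-1 and -2.3 kcal/mol from all other modes together, the second's -4.9 and +1.0 kcal/mol: the part of the modes above 2,500 cm-1 is the lower in the second reaction, by 4.6 kcal/mol.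

B: Now the hydrazide beside the amino aldehyde once more.

A: In this pair, as in 82 of 100 of its kind, the lower zero-point step is that of the reaction with a hydrogen among the atoms whose bonds form or break; here every pair of the kind is counted, whichever step leads, and only the two zero-point steps are compared. Stretches of bonds to hydrogen make up the modes above 2,500 cm-1; the second reaction's saddle point has one such stretch fewer than the reactant, that of the bond to hydrogen that breaks, and that stretch's zero-point energy comes off the barrier; the modes above 2,500 cm-1 put 4.6 kcal/mol between the two zero-point steps, and all other modes together take back 3.3 kcal/mol of it.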